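`Br[C:8]#[N+:2][O-:7].CC[C:4](C)=[CH2:6]>>CC[C@@:4]1(C)[C:8](Br)=[N:2][O:7][CH2:6]1`

`C1CC1[C:8]#[N+:2][O-:7].CC[C:4](C)=[CH2:6]>>CC[C@@:4]1(C)[C:8](C2CC2)=[N:2][O:7][CH2:6]1`

Each of the two reactions drawn here, read from left to right, is a 1,3-dipolar cycloaddition of a nitrile oxide to an alkene.

The alkene is the same in the bromo member and the cyclopropyl member: its double bond joins C4, which carries a methyl and an ethyl group, to the methylene end C6. The other molecule in each reaction is a nitrile oxide, a chain of C8, N2 and O7 in which C8 is triply bonded to N2, N2 bears a formal positive charge and O7 a formal negative charge. Both reactions make the same two new bonds: C8-C4 forms at one end of the chain, and O7-C6 forms at the other. Neither reaction breaks a bond outright: C4-C6 drops to a single bond, and C8-N2 drops to a double bond. The one group that differs sits on C8, an atom that gains a bond: a bromine atom in the bromo member, a cyclopropyl ring joined through one of its carbons in the cyclopropyl member. Each product is a dihydroisoxazole, a ring of five atoms in the sequence C8, N2, O7, C6, C4. In it C4 is a stereocentre bearing the methyl and ethyl groups, C6 is a methylene group between O7 and C4, and C8 keeps the bromine atom or the cyclopropyl ring.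

Either member's barrier starts from the separated molecules; one set of geometries, from the gas phase, serves both media; electronic energy and the level B3LYP-D3(BJ)/def2-SVP hold for every barrier here; no lower barrier is named where the two lie within 1.0 kcal/mol.

In the gas phase one finds a barrier of 7.7 kcal/mol for the bromo member and of 12.6 kcal/mol for the cyclopropyl member: the two lie 4.9 kcal/mol apart, and the bromo member has the lower barrier.

The bromo member's barrier stands at 8.6 kcal/mol and the cyclopropyl member's at 13.5 kcal/mol in a conductor-like polarizable continuum model of toluene; between the two lies a gap of 4.9 kcal/mol, the bromo member being the lower.

The barriers move by +0.9 kcal/mol for the bromo member and by +0.9 kcal/mol for the cyclopropyl member between the gas phase and the conductor-like model of toluene; the gap, the cyclopropyl member's barrier less the bromo member's, stays at +4.9 kcal/mol: no move, to the tenth.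

Among 781 counted pairs that 884 reactions of the class form, the median size of a barrier's move is 0.9 kcal/mol, that of a gap's move 0.2 kcal/mol; 0.4 kcal/mol or less holds for eight of ten gaps; the order that is called in the gas phase, in 445 pairs, stands in the conductor-like model of toluene in 420, is turned round in none and is too close to call in 25; this pair is among those counted.

When a further pair of the class is taken up, the gap in the conductor-like model of toluene is estimated as the gap in the gas phase, plus or minus 0.4 kcal/mol in eight cases of ten; a single barrier is another matter: its median move, 0.9 kcal/mol, is at least twice the gap's, 0.2 kcal/mol; the 0.4 kcal/mol comes from the spread of the gaps' moves and holds nothing of the error of the continuum model.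

The gap of this pair moves by 0.0 kcal/mol, which lies within the 0.4 kcal/mol of eight in ten; the bromo member has the lower barrier in the gas phase and in the conductor-like model of toluene alike: the order holds.

How often such an estimate holds was counted on some computed cases of the class; for further cases it may hold less often.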